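`N[C:2]1=[CH:5]O[C:9](=O)[NH:4]C1`

Which bonds have to be made and broken around C2, C5, N4 and C9 in `N[C:2]1=[CH:5]O[C:9](=O)[NH:4]C1>>N[C@@:2]1([C@H:5]2O[C:9]2=O)C[NH:4]1`? The steps of one class all share one pattern of changing bonds between the same elements; in this step a carbon-carbon bond forms, a carbon-nitrogen bond forms, a carbon-nitrogen bond breaks and a carbon-carbon double bond becomes a single bond; the members are steps that start from one molecule, taken from two public data sets and computed anew. The class takes in which changing bonds share an atom and leaves out all else in a structure; in size the members go up to 10 non-hydrogen atoms.

What does the starting molecule hold? It is a six-membered ring of C2, C5, an oxygen, C9, N4 and a methylene carbon. C9 stands between that ring oxygen and N4 and carries a carbonyl oxygen. The ring is a cyclic carbamate. N4 bears one hydrogen. C2 bears an amino group and is double-bonded to C5, which bears one hydrogen.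

Which bonds change, and what is new in the product? N4-C9 breaks, and C2-C5 drops to a single bond. C9-C5 forms, closing a three-membered ring of C5, C9 and the oxygen, a lactone with its carbonyl on C9. N4-C2 forms, closing a three-membered ring of C2, N4 and the methylene carbon, in which N4 bears one hydrogen. C2 now bears the amino group and the single bond to C5 that links the two small rings. Both C2 and C5 are drawn as stereocentres.

Both barriers are electronic energies in the gas phase, counted from the minimum at the reactant end of the path, on geometries from B3LYP-D3(BJ)/def2-SVP. This step's barrier is 91.5 kcal/mol at B3LYP-D3(BJ)/def2-SVP and 90.2 kcal/mol at ωB97M-V/def2-TZVP: it moves by -1.3 kcal/mol. Over 182 steps of the class, computed alike, that change has a median of -1.7 kcal/mol; its middle eight tenths run from -3.8 kcal/mol to +2.4 kcal/mol: this step lies inside that span. The class moves by -1.7 kcal/mol in the median, by less than its allowance; on a single step the median may help or not; the barrier at ωB97M-V/def2-TZVP of a next step computed alike is estimated by its barrier at B3LYP-D3(BJ)/def2-SVP with the class's median added, give or take 4.1 kcal/mol: of the steps counted, eight of ten or more bear that out. This step's own barriers, 91.5 kcal/mol at B3LYP-D3(BJ)/def2-SVP and 90.2 kcal/mol at ωB97M-V/def2-TZVP, differ by 1.3 kcal/mol; adding the median gives 89.8 kcal/mol and leaves 0.4 kcal/mol: within the allowance. The 182 steps counted include this step.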